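`Cl/[CH:6]=[CH:3]\[CH:8]=[CH2:4].COC(=O)[C:5](Cl)=[CH2:2]`

The question is what happens to the barrier and to the transition state of the ring closure between the diene `[CH2:4]=[CH:8]/[CH:3]=[CH:6]\Cl` and a halogen-bearing ester when the halogen on C5 is changed from fluorine to chlorine.

Two bonds have to be made, C4-C5 and C6-C2. Three bonds drop to a single bond, C4-C8, C3-C6 and C5-C2, and C8-C3 rises to a double bond. At the transition state the reacting atoms form a ring of six atoms, endo and with the ester carbonyl group s-cis to the C5-C2 double bond in both members. For the chloro member the labelled reaction is `Cl/[CH:6]=[CH:3]\[CH:8]=[CH2:4].COC(=O)[C:5](Cl)=[CH2:2]>>COC(=O)[C@@:5]1(Cl)[CH2:4][CH:8]=[CH:3][C@H:6](Cl)[CH2:2]1`.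

The fluoro member uses `[CH2:2]=[C:5](F)C(=O)OC`, the chloro member uses `[CH2:2]=[C:5](Cl)C(=O)OC`, and the diene is the same in both. The changed group sits directly on a reacting atom: C5 takes up the new bond C4-C5 and also carries the ester group. Its neighbour C2 takes up the other new bond, C6-C2.

Three things are open. How high is the barrier in each member? How far has each new bond come at the transition state? What charge sits on C5 and on C2?

Energies are given in electronic energy at ωB97M-V/def2-TZVP//B3LYP-D3(BJ)/def2-SVP in the gas phase, unless something else is named, and a barrier is counted from the separated molecules. For the barrier, the calculation finds that going from the fluoro member to the chloro member lowers the barrier in electronic energy above the separated molecules at ωB97M-V/def2-TZVP//B3LYP-D3(BJ)/def2-SVP in the gas phase by 1.2 kcal/mol, from 24.9 kcal/mol to 23.7 kcal/mol.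

Now the two transition states. Bond orders are Wiberg bond orders in the IAO basis and charges are IAO charges, at B3LYP-D3(BJ)/def2-SVP. The halogen stands on C5. The bond to look at next is C4-C5, where that carbon meets the end of the diene. C4-C5 at the transition state of the fluoro member, 2.43 Å, is shorter than that bond at the transition state of the chloro member, 2.50 Å. What of C6-C2, the new bond at the neighbouring carbon? C6-C2 at the transition state of the chloro member, 2.07 Å, is shorter than that bond at the transition state of the fluoro member, 2.11 Å.

How do the two new bonds compare inside each structure? C4-C5 at the transition state of the fluoro member, 2.43 Å, is longer than C6-C2, 2.11 Å. C6-C2 at the transition state of the chloro member, 2.07 Å, is shorter than C4-C5, 2.50 Å, and at the transition state of the chloro member, C4-C5 is less advanced than C6-C2. As for the place on the path, the transition state is early in both members.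

What charge does the halogen-bearing carbon carry? The charge on C5 at the transition state of the chloro member, -0.07 e, is more negative than that at the transition state of the fluoro member, 0.23 e. And its neighbour? The charge on C2 at the transition state of the fluoro member, -0.29 e, is more negative than that at the transition state of the chloro member, -0.25 e. At the two diene ends, the two members are about the same in the charge on C4 and the charge on C6, all at the transition state.

Where does the step end? The reaction energy in electronic energy between the separate, relaxed molecules of the two sides at ωB97M-V/def2-TZVP//B3LYP-D3(BJ)/def2-SVP in the gas phase for the fluoro member, -48.9 kcal/mol, and that for the chloro member, -49.4 kcal/mol, are about the same.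

In the calculation, the barrier in electronic energy above the separated molecules at B3LYP-D3(BJ)/def2-SVP in the gas phase for the fluoro member, 17.1 kcal/mol, is higher than that for the chloro member, 15.7 kcal/mol.

Does the barrier go along with the C4-C5 distance at the transition state?

In this pair the lower barrier in electronic energy above the separated molecules at ωB97M-V/def2-TZVP//B3LYP-D3(BJ)/def2-SVP in the gas phase goes with the longer C4-C5 distance at the transition state.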